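`CSc1ccc([N:4]=[N+:5]=[N-:2])cc1.N#C[C:1](C#N)=[CH2:8]>>CSc1ccc([N:4]2[N:5]=[N:2][CH2:8][C:1]2(C#N)C#N)cc1`

`N#CC[N:4]=[N+:5]=[N-:2].N#C[C:1](C#N)=[CH2:8]>>N#CC[N:4]1[N:5]=[N:2][CH2:8][C:1]1(C#N)C#N`

One class holds both reactions shown: taken from left to right as drawn, either one is a 1,3-dipolar cycloaddition of an azide to an alkene.

The one change between the two reactions is the group on N4: a 4-(methylthio)phenyl ring in the 4-(methylthio)phenyl member, a cyanomethyl group in the cyanomethyl member. On the left-hand side of each reaction stand two molecules. One is the azide, a chain of three nitrogens, N4, N5 and N2, with N5 formally positive and N2 formally negative. The other is the same alkene in both members, whose double bond joins C8, a methylene end, to C1, which bears two cyano groups. On the right-hand side stands one molecule, with a ring of five atoms: N4, N5, N2, C8 and C1. Two bonds are new there, N4-C1 and N2-C8. C1-C8 drops to a single bond, and N4-N5 drops to a single bond. The formal charges on N5 and N2 are gone. The varied group is bonded directly to N4, one of the atoms whose bonds change: on the left-hand side N4 is the end of the azide chain, on the right-hand side a ring nitrogen whose new neighbour is C1.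

For both members the reaction energy is taken between the separate, relaxed molecules of the two sides, right-hand side less left-hand side; lower means further towards the negative; at 1.0 kcal/mol or less apart, two reaction energies are too close to call; the four reaction energies are electronic energies, computed at B3LYP-D3(BJ)/def2-SVP; the four numbers rest on the structures optimised in the gas phase.

The reaction energies in the gas phase are -16.5 kcal/mol (the 4-(methylthio)phenyl member) and -17.6 kcal/mol (the cyanomethyl member); the cyanomethyl member's reaction energy is the lower of the two, by 1.1 kcal/mol.

The 4-(methylthio)phenyl member has a reaction energy of -15.9 kcal/mol in a conductor-like polarizable continuum model of toluene, the cyanomethyl member one of -17.3 kcal/mol: the cyanomethyl member is lower in reaction energy by 1.4 kcal/mol.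

Run the cyanomethyl member's reaction forwards and the 4-(methylthio)phenyl member's backwards, on paper: the energy of that exchange is the cyanomethyl member's reaction energy less the 4-(methylthio)phenyl member's.

The 4-(methylthio)phenyl member's reaction energy shifts by +0.6 kcal/mol between the gas phase and the conductor-like model of toluene; the cyanomethyl member's shifts by +0.3 kcal/mol; that takes the difference from -1.1 kcal/mol to -1.4 kcal/mol: a change of 0.3 kcal/mol.

From 758 reactions of this class 837 pairs were formed and counted: the median sizes are 0.5 kcal/mol for the shift of a reaction energy and 0.3 kcal/mol for the change of a difference; in eight pairs out of ten the change stays at 0.7 kcal/mol or less; a lower member is named in the gas phase in 574 pairs; in the conductor-like model of toluene that member stays lower in 541, gives way in none, and the call is too close in 33; the pairs counted for the class include this pair.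

If a pair is a new one of this class, the difference in the conductor-like model of toluene can be put equal to the one in the gas phase, a rule that is off by 0.7 kcal/mol or less eight times out of ten; in 541 of the 574 ranked pairs the lower member stays the same; a difference changes by 0.3 kcal/mol in the median, a reaction energy on its own shifts by 0.5 kcal/mol: more, though not twice as much; what is measured is the change of medium, not the error of the continuum model.

For this pair the rule is off by 0.3 kcal/mol, a miss within the 0.7 kcal/mol that covers eight pairs in ten; and the cyanomethyl member keeps the lower reaction energy from the gas phase to the conductor-like model of toluene.

How often such an estimate holds was counted on some computed cases of the class; for further cases it may hold less often.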